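Before you look at any number, put yourself where the forecaster stood. It could see the structures, the bonds that change, the level, the medium and what was being asked. It could see no number of the calculation: no energy, no length, no charge. So let us start from the same place, with the drawing:

`C[BH-:1](C)[O+:2]=[CH:4]Cc1ccc(Cl)cc1>>C[B:1](C)[O:2][CH2:4]Cc1ccc(Cl)cc1`

As drawn, from left to right, this step is a hydride shift from boron to carbon in the Lewis adduct of a borane and a carbonyl compound.

What can you read off this drawing? On the left, B1 carries two methyl groups and H1, and it bears a formal negative charge. It is bonded to O2, which bears a formal positive charge and is doubly bonded to C4. C4 carries one hydrogen and a methylene group, and that methylene group leads on to the chlorophenyl ring. On the right, the formal charges are gone. H1-C4 forms and B1-H1 breaks. C4-O2 drops to a single bond, and B1-O2 is drawn single on both sides.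

What would you make of that with nothing but the drawing? The forecaster reasoned that a step from separated formal charges to a neutral product should be strongly downhill. It thought that the benzyl substituent would stabilise C4 only weakly. The forecaster concluded that C4 would be eager to accept the hydride. It assumed that the boron-hydrogen bond would be weak and that the hydride would only have to swing across a short distance. The forecaster inferred a figure for the barrier from these points. Where should the transition state lie? The forecaster argued that so downhill a step should have an early transition state. It expected B1-H1 to be stretched only modestly and H1-C4 to be still long. The forecaster guessed a length for each of these two bonds.

Now open the calculation, and keep to one question at a time. One convention comes along for everything below: energies are given in electronic energy at ωB97M-V/def2-TZVP//B3LYP-D3(BJ)/def2-SVP in the gas phase, unless something else is named, and a barrier is counted from the reactant at its lowest located minimum. How high is the climb? The calculation finds a barrier of 10.1 kcal/mol in electronic energy above the reactant at its lowest located minimum at ωB97M-V/def2-TZVP//B3LYP-D3(BJ)/def2-SVP in the gas phase. The blind forecast of 8.0 kcal/mol for the barrier in electronic energy above the reactant at its lowest located minimum at ωB97M-V/def2-TZVP//B3LYP-D3(BJ)/def2-SVP in the gas phase came out 2.1 kcal/mol too low.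

And what is the balance of the whole step? Between its two sides stands a reaction energy of -48.8 kcal/mol in electronic energy between the separate, relaxed molecules of the two sides at ωB97M-V/def2-TZVP//B3LYP-D3(BJ)/def2-SVP in the gas phase.

Next, the saddle point itself. What kind of path leads through it? The path has a single stage. The optimised structure has a single imaginary frequency of 254i cm-1. What moves in that mode? H1-C4 makes up 97% of the stretching of the two forming and breaking bonds in the imaginary mode, and B1-H1 makes up 3% of the stretching of the two forming and breaking bonds in the imaginary mode.

Now you can measure the two bonds, one at a time. Start with the new bond. The product structure has H1-C4 at 1.10 Å at the product end of the path, and the saddle point has H1-C4 at 1.92 Å at the transition state. The forecast of 1.50 Å for H1-C4 came out 0.42 Å too short.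

Turn to the bond that breaks. The reactant structure has B1-H1 at 1.23 Å at the reactant end of the path, and the saddle point has B1-H1 at 1.25 Å at the transition state. The forecast of 1.35 Å for B1-H1 came out 0.10 Å too long, which counts as a hit.

Lengths are one measure, and electrons give you another. For what follows, by bond order is meant the Wiberg bond order in the IAO basis, by charge the IAO charge, at B3LYP-D3(BJ)/def2-SVP. What happens to the charges on the three atoms at the centre of the shift? Take the moving atom: the calculation has H1 with a charge of -0.07 e at the reactant end of the path, and then H1 with a charge of -0.01 e at the transition state. Its old partner appears as B1 with a charge of 0.09 e at the reactant end of the path, and then as B1 with a charge of 0.17 e at the transition state. Its new partner appears as C4 with a charge of 0.29 e at the reactant end of the path, and then as C4 with a charge of 0.31 e at the transition state.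

And the bond orders? The saddle point shows an H1-C4 bond order of 0.10 and a B1-H1 bond order of 0.80. The two bonds at O2 carry a C4-O2 bond order of 1.54 and a B1-O2 bond order of 0.38.

So how far has the shift come at the saddle point? H1-C4 has made 10% of its change in bond order, and B1-H1 has made 15% of its change in bond order. The two forming and breaking bonds have made 13% of their change in bond order on average. The blind forecast that the transition state would be early holds: the transition state is early.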